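`C[C:9]#[N+:3][O-:6].COc1ccc(C[C:5]#[CH:7])cc1>>COc1ccc(C[c:5]2[c:9](C)[n:3][o:6][cH:7]2)cc1`

`[CH:9]#[N+:3][O-:6].COc1ccc(C[C:5]#[CH:7])cc1>>COc1ccc(C[c:5]2[cH:9][n:3][o:6][cH:7]2)cc1`

Each of the two reactions drawn here, read from left to right, is a 1,3-dipolar cycloaddition of a nitrile oxide to an alkyne.

The two structures differ at one place: the group on C9 of the nitrile oxide is a methyl group in the methyl member and a hydrogen atom in the hydrogen member. In both members the nitrile oxide is a three-atom chain C9-N3-O6, with a triple bond between C9 and N3, a formal positive charge on N3 and a formal negative charge on O6. The partner is the same molecule in both members, a terminal alkyne with a triple bond between C5 and C7. C7 carries a hydrogen atom, and C5 carries a methylene group that links it to a benzene ring with a methoxy group in the para position. Two bonds form in each member, C9-C5 and O6-C7, and no bond is drawn as breaking. The varied group therefore sits directly on an atom that receives a new bond. Each product is an isoxazole, a five-membered ring of C5, C9, N3, O6 and C7 in which the nitrogen and oxygen atoms are neighbours. The methylene group and its benzene ring stay on C5, and the varied group stays on C9.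

No lower barrier is named where the two lie within 1.0 kcal/mol; electronic energy and the gas phase apply to every barrier here; no structure is optimised anew for either level: the geometries are those of B3LYP-D3(BJ)/def2-SVP; either member's barrier starts from the separated molecules.

The barriers at B3LYP/def2-SVP are 18.7 kcal/mol for the methyl member and 17.0 kcal/mol for the hydrogen member; the gap is 1.7 kcal/mol, and the lower barrier is the hydrogen member's.

The methyl member comes to a barrier of 10.5 kcal/mol at B3LYP-D3(BJ)/def2-SVP, the hydrogen member to one of 11.3 kcal/mol; at 0.8 kcal/mol apart the two are too close to call.

Between B3LYP/def2-SVP and B3LYP-D3(BJ)/def2-SVP the two barriers move by -8.2 kcal/mol (the methyl member) and -5.7 kcal/mol (the hydrogen member); taken as the hydrogen member's barrier less the methyl member's, the gap is -1.7 kcal/mol at B3LYP/def2-SVP and +0.8 kcal/mol at B3LYP-D3(BJ)/def2-SVP, a move of 2.5 kcal/mol.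

Taking the counted pairs of the class together, 101 pairs of 82 reactions, a single barrier moves by a median of 6.1 kcal/mol, the gap of a pair by a median of 0.5 kcal/mol, signs left aside; eight of ten gaps stay within 1.0 kcal/mol; where the gap is called at B3LYP/def2-SVP, in 51 pairs, the order holds at B3LYP-D3(BJ)/def2-SVP in 40, turns in none and is too close to call in 11; this pair is one of those counted.

Where a further pair of the class comes in, what the gap is at B3LYP/def2-SVP serves as the estimate at B3LYP-D3(BJ)/def2-SVP, and eight of ten stay within 1.0 kcal/mol of that; against a gap's 0.5 kcal/mol, a barrier's own median move is 6.1 kcal/mol: twice as much or more; these numbers are on the change of level alone, not on how true either level is.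

This pair's own move of the gap, 2.5 kcal/mol, lies beyond the 1.0 kcal/mol that covers eight cases of ten; the hydrogen member has the lower barrier at B3LYP/def2-SVP; at B3LYP-D3(BJ)/def2-SVP the two are too close to call.

How often such an estimate holds was counted on some computed cases of the class; for further cases it may hold less often.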